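Study note, starting from the groups on the reacting atoms as drawn: `C[C:1]([CH3:4])=[CH:5][CH-:7][N+:10]#[C:6]CC#N>>C[C:1](=[CH2:4])/[CH:5]=[CH:7]\[N:10]=[CH:6]\CC#N`. The step drawn here, read from left to right, is a [1,6] shift of hydrogen from a methyl group, cis to the dipole on the far carbon of the vinyl group, to the nitrile carbon of a C-vinyl nitrile ylide, giving a 2-azatriene. On the left, C1 carries two methyl groups, and C4, one of them, holds H4. C1 is double-bonded to C5, and C5 is singly bonded to C7, which carries the formal negative charge and one hydrogen. C7 is joined to N10, the atom with the formal positive charge, and N10 has a triple bond to C6. C6 bears no hydrogen; its one substituent is a methylene group carrying the cyano group. On the right stands the neutral product, with the atoms C4, C1, C5, C7, N10 and C6 in one chain. H4 passes from C4 to C6: H4-C6 forms and H4-C4 breaks. C4-C1 rises to a double bond, C1-C5 drops to a single bond, and C5-C7 rises to a double bond. The nitrogen-carbon triple bond of the ylide is drawn as a double bond in the product, and C6 holds the former H4 beside the methylene group. C4 ends as a terminal methylene group on C1. The geometries are those optimised in the gas phase, and a solvent model enters by single-point energies on them; the zero of every barrier is the reactant at its lowest located minimum; barriers are told in electronic energy, at B3LYP-D3(BJ)/def2-SVP. The barrier of this step is 15.0 kcal/mol in the gas phase, 16.3 kcal/mol in a conductor-like polarizable continuum model of toluene; that makes a shift of +1.3 kcal/mol. Among the steps counted for the class, 166 in all, the barrier shifts by a median of +0.6 kcal/mol, in eight of ten steps by +0.4 kcal/mol to +0.8 kcal/mol; this step, itself counted, lies above that span. Should a further step of the class come up, add 0.6 kcal/mol to the value in the gas phase, and the result estimates that step's barrier in the conductor-like model of toluene, in most cases within 0.2 kcal/mol, the farthest that the span runs from its median; the margin speaks of the shift alone and leaves open whether the continuum model is right. Taking this step as the case, 15.0 kcal/mol plus 0.6 kcal/mol is 15.6 kcal/mol, beside 16.3 kcal/mol computed in the conductor-like model of toluene, so that 0.7 kcal/mol lies between the two, outside the margin; with nothing added the gap would be 1.3 kcal/mol.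

How often such an estimate holds was counted on some computed cases of the class; for further cases it may hold less often.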